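Look first at what sits on the reacting atoms. In `O=C(C(F)(F)F)[CH:3]=[CH2:10]` the alkene carbon C3 carries a trifluoroacetyl group, while C10 is a plain methylene end. In `FC(F)(F)[C:6](=[O:1])[O:9][OH:4]` the peroxide oxygen O4 bears H4 and is tied through O9 to the carbonyl carbon C6, which holds a trifluoromethyl group. What must happen? C10-O4 and C3-O4 form, O4-O9 and O4-H4 break, and H4-O1 forms, giving `O=C([C@H]1CO1)C(F)(F)F` and `O=C(O)C(F)(F)F`.

What would you expect from that alone? The forecaster reasoned that the trifluoromethyl group on the peracid should make O4 a stronger electrophile and so ease the climb. It reasoned that the trifluoroacetyl group on the alkene should deplete the double bond and so make the climb harder. The two effects were expected to cancel in part. For the energy of reaction, the forecaster argued that a weak peroxide bond and a pi bond would be traded for two carbon-oxygen sigma bonds and a strong acid hydroxyl bond, tempered by the small ring.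

Now you need a convention: barriers are counted from the separated molecules; unless something else is named they are given in electronic energy, in the gas phase, at ωB97M-V/def2-TZVP//B3LYP-D3(BJ)/def2-SVP. For the saddle point with the alkene's trifluoroacetyl carbonyl s-cis to the reacting double bond, the calculation finds a 25.3 kcal/mol barrier in electronic energy above the separated molecules at ωB97M-V/def2-TZVP//B3LYP-D3(BJ)/def2-SVP in the gas phase. On that height, the blind forecast of 15.0 kcal/mol for the barrier in electronic energy above the separated molecules at ωB97M-V/def2-TZVP//B3LYP-D3(BJ)/def2-SVP in the gas phase was 10.3 kcal/mol too low. The two sides of the equation are separated by a -48.4 kcal/mol reaction energy in electronic energy between the separate, relaxed molecules of the two sides at ωB97M-V/def2-TZVP//B3LYP-D3(BJ)/def2-SVP in the gas phase. The blind forecast of -52.0 kcal/mol for the reaction energy in electronic energy between the separate, relaxed molecules of the two sides at ωB97M-V/def2-TZVP//B3LYP-D3(BJ)/def2-SVP in the gas phase was 3.6 kcal/mol too low.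

What does the same saddle point look like in other kinds of energy? Take them in turn. Going from electronic energy to electronic energy with zero-point energy at B3LYP-D3(BJ)/def2-SVP in the gas phase moves the barrier, counted from the separated molecules, by 0.0 kcal/mol, which counts as about the same. Next, going from electronic energy to enthalpy at B3LYP-D3(BJ)/def2-SVP in the gas phase moves the barrier, counted from the separated molecules, by 0.1 kcal/mol, which counts as about the same. Free energy is another matter: you get a 36.2 kcal/mol barrier in free energy (harmonic, 1 atm) above the separated molecules at ωB97M-V/def2-TZVP//B3LYP-D3(BJ)/def2-SVP in the gas phase. And the soft vibrations? After Grimme, each vibration's entropy is placed between that of a harmonic oscillator and that of a free rotor, closer to the rotor the softer the vibration, while zero-point energy and enthalpy stay harmonic. With that treatment the computed value is a 38.3 kcal/mol barrier in free energy (low modes after Grimme, 1 atm) above the separated molecules at ωB97M-V/def2-TZVP//B3LYP-D3(BJ)/def2-SVP in the gas phase. Change the standard state as well and you arrive at a 36.4 kcal/mol barrier in free energy (low modes after Grimme, 1 M) above the separated molecules at ωB97M-V/def2-TZVP//B3LYP-D3(BJ)/def2-SVP in the gas phase.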